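The bonds to make and break can be read off the drawing, `C#[C:5][C:9](=O)[C:2](O)=[CH2:8]>>C#[C:5][C:2]1(O)[C:9](=O)[CH2:8]1`: C9-C8 and C2-C5 must form, and C9-C5 breaks. Steps of two public data sets, computed anew, with the same pattern of forming, breaking and order-changing bonds between the same elements make up its class.

The reactant is an open chain of five carbons with a different function at each stretch. At one end stands a terminal alkyne, and its inner carbon is C5. C5 is bonded to C9, a ketone carbon that carries the carbonyl oxygen. C9 is bonded in turn to C2, which carries a hydroxyl group and a double bond to C8, a methylene end. That stretch of the chain is an enol, so the reactant is an enol and an alkynyl ketone in one small molecule. It has no ring and no formal charge.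

Four carbons do the work: C5, C9, C2 and C8. C9-C5 breaks, and the whole ethynyl group, with C5 at its head, passes from the ketone carbon to the enol carbon through the new bond C2-C5. C2-C8 drops to a single bond. The alkyne's triple bond and the ketone's carbon-oxygen double bond are drawn on both sides, and every hydrogen stays on the atom that holds it in the reactant. Reactant and product are isomers.

The product is a cyclopropanone: the new bond C9-C8 closes a three-membered ring of C2, C9 and C8. C2 now bears the hydroxyl group and the ethynyl group, C9 the carbonyl oxygen, and C8 its two hydrogens.

Electronic energies in the gas phase, barriers from the minimum at the reactant end of the path; both levels on geometries from B3LYP-D3(BJ)/def2-SVP. 0.0 kcal/mol: by so much this step's barrier moves from B3LYP/def2-SVP, 92.3 kcal/mol, to B3LYP-D3(BJ)/def2-SVP, 92.3 kcal/mol. Eight of ten of the 256 steps of its class computed alike show a move between -1.8 kcal/mol and +0.2 kcal/mol, with a median of -0.5 kcal/mol: this step lies inside that span. A small median move, -0.5 kcal/mol: what counts on a next step of this class computed alike is the allowance, 1.3 kcal/mol around the barrier at B3LYP/def2-SVP with the median added: it held in eight of ten or more of these steps. On this step itself 92.3 kcal/mol with the median added gives 91.8 kcal/mol, 0.5 kcal/mol from the 92.3 kcal/mol at B3LYP-D3(BJ)/def2-SVP: within that allowance; with nothing added the two barriers lie 0.0 kcal/mol apart; this step is itself among the 256 steps counted.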